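Across `COC(=O)[C:9]1=[C:3](C)[CH2:1][O:8][C:7](=O)[CH2:6]1>>COC(=O)[C:9]([C:3](C)=[CH2:1])=[CH2:6].O=[C:7]=[O:8]`, the bonds that must break are C6-C7 and C1-O8, and no new pair of atoms is joined. As drawn, from left to right, this step is a retro-hetero-Diels-Alder loss of carbon dioxide from a 3,6-dihydro-2-pyranone to a diene. The reactant `COC(=O)[C:9]1=[C:3](C)[CH2:1][O:8][C:7](=O)[CH2:6]1` is a six-membered ring with one oxygen atom and one carbon-carbon double bond. In that ring, O8 is bonded to the methylene carbon C1 and to the carbonyl carbon C7, which also carries an oxygen outside the ring. C7 is bonded to the methylene carbon C6, C6 to C9, C9 by the double bond to C3, and C3 to C1. C9 carries the methyl ester group, and C3 carries a methyl group. The product side holds two molecules and no ring. The diene `[CH2:1]=[C:3](C)[C:9](=[CH2:6])C(=O)OC` is a chain of four carbons, with C6 and C1 as its methylene ends and C9 and C3 as its inner atoms. The other product, `O=[C:7]=[O:8]`, is carbon dioxide, built from C7, O8 and the carbonyl oxygen of the reactant. C6-C9 rises to a double bond, C3-C1 rises to a double bond, O8-C7 rises to a double bond, and C9-C3 drops to a single bond. All energies are electronic energies in the gas phase; by reaction energy is meant the difference between the separate, relaxed molecules of the two sides; one set of geometries, optimised at B3LYP-D3(BJ)/def2-SVP, serves both levels. This step's reaction energy reads 2.8 kcal/mol at B3LYP/def2-SVP and 6.8 kcal/mol at B3LYP-D3(BJ)/def2-SVP, a shift of +4.0 kcal/mol. In this class, with 492 steps counted, the median shift is +4.3 kcal/mol and eight of ten fall between +3.6 kcal/mol and +5.9 kcal/mol; this step is among those counted and lies inside that span. Given a further step of the class, add 4.3 kcal/mol to its reaction energy at B3LYP/def2-SVP to estimate the one at B3LYP-D3(BJ)/def2-SVP, usually to within 1.6 kcal/mol, as far as that span reaches from the median; such a margin covers the move from one level to the other and says nothing of the error left at the second. Worked on this step, 2.8 kcal/mol plus 4.3 kcal/mol makes 7.1 kcal/mol; the calculation at B3LYP-D3(BJ)/def2-SVP has 6.8 kcal/mol, 0.3 kcal/mol away, inside the margin.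

How often such an estimate holds was counted on some computed cases of the class; for further cases it may hold less often.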